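Let us start at the reactant end of the path, where no bond has begun to change, and take the reaction as drawn: `C[C:7]#[N+:5][S-:1].CC[C:3](C=O)=[CH2:8]>>CC[C@@:3]1(C=O)[C:7](C)=[N:5][S:1][CH2:8]1`. What do you have on the left? Two separate molecules, `CC#[N+][S-]` and `C=C(C=O)CC`. As drawn, from left to right, this step is a 1,3-dipolar cycloaddition of a nitrile sulfide to an alkene.

What does the nitrile sulfide bring? Read it along its chain. C7 carries a methyl group and is drawn with a triple bond to N5. N5 has the formal plus charge and is bonded to S1. S1 is the terminal atom and has the formal minus charge. Neither N5 nor S1 bears any further group.

And the alkene? Its double bond joins C3 and C8. C8 is a methylene end, with two hydrogens and nothing else. C3 is the substituted end: it bears an ethyl group and a formyl group, so both substituents of the alkene sit on one carbon. The formyl group's carbon is bonded directly to C3, right next to the double bond.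

Which bonds have to change? You can read this off the labels. Two bonds form. C7-C3 is one new bond, joining the methyl-bearing carbon of the nitrile sulfide to the substituted end of the alkene. S1-C8 is the other new bond, joining the sulfur end to the methylene end. No bond breaks in this step. C3-C8 drops to a single bond. C7-N5 is drawn as a triple bond on the left and as a double bond on the right.

What stands at the product end? The product has a five-membered ring. Walk around it and you pass C3, C7, N5, S1 and C8, and then you are back at C3. The formal charges of N5 and S1 are gone from the drawing. C7 still carries its methyl group. C8 is now a ring methylene, bonded to S1. C3 now has four carbon neighbours: C7, C8, the formyl carbon and the ethyl group's methylene carbon. The formyl and ethyl groups stand outside the ring, and C3 is drawn as a stereocentre with one defined configuration.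

At B3LYP-D3(BJ)/def2-SVP in the gas phase: electronic energies, counted from the complex of the two partners; a bond's progress is the share made of its change in Wiberg bond order between the path's two ends. This step's barrier is 9.6 kcal/mol and its reaction energy -27.4 kcal/mol. The saddle point in numbers: C7-C3 2.34 Å (bond order 0.24) and S1-C8 2.47 Å (bond order 0.40). On the mean the two forming bonds have come 32% of their way at the saddle point; the 410 steps of its class computed alike show a median of 27%, eight of ten between 22% and 32%: this step lies at the upper edge of that span. Up to a reaction energy of -33.6 kcal/mol, their median, these steps make up the more downhill half, with saddle points at a median of 26%; the other half at 29%: in this class the bonds have come less far at the saddle points of the more downhill steps; this step is of the less downhill half. Over 87 classes computed alike the classes' saddle points lie at a median of 27% in the most downhill third of the classes, by their median reaction energies (-107.9 kcal/mol to -31.5 kcal/mol), of 39% in the middle third and of 51% in the third at the uphill end (-9.5 kcal/mol to +39.7 kcal/mol); this step's class, at -33.6 kcal/mol, stands in the first third; for related steps textbooks know this direction, the more downhill the earlier the saddle point, as the Hammond postulate. B3LYP-D3(BJ)/def2-SVP puts this step's reaction energy too high: on the same geometries ωB97M-V/def2-TZVP gives -37.7 kcal/mol. At ωB97M-V/def2-TZVP the median reaction energy for this step's class would be about -44 kcal/mol in place of -33.6 kcal/mol.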